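Student: how do I judge a step like this one when all I have are the drawn structures?

Take it as a problem. The reaction is `C=[CH:2]C.[H]/N=[C:7](\C)[NH2:9]>>[H]/N=[C:7](\C)[C:2](=C)C.[NH3:9]`. How high is the barrier, and which of the two new bonds, C7-C2 or N9-H2, is further along at the transition state? The saddle point and the energies are the RGD1 data set's: electronic energies at B3LYP-D3/TZVP in the gas phase, each side as the set optimised it, each molecule on its own. The set assigned the saddle point to this reaction with a trained classifier and reports no path followed from it at a DFT level. Bond orders (Wiberg, IAO basis) and IAO charges are ours, at B3LYP-D3(BJ)/def2-SVP on the set's geometries.

Read the structures before anything else. In the reactants, C2 is the inner alkene carbon of `C=[CH:2]C` and carries H2, while C7 is the imine carbon of `[H]/N=[C:7](\C)[NH2:9]` and carries the amino nitrogen N9. In the products, C2 is bonded to C7, and N9 holds the former H2 as ammonia. So C7-C2 and N9-H2 form, while C2-H2 and C7-N9 break. The four reacting atoms close a ring of four atoms at the transition state.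

How far has each new bond come in that ring? On the carbon-carbon bond, C7-C2 stands at 29% of its change in bond order at the transition state; on the bond to hydrogen, N9-H2 stands at 70% of its change in bond order. Set side by side, at the transition state, C7-C2 is less advanced than N9-H2.

What about the two breaking bonds? Here the bond order of C7-N9 at the transition state, 0.85, is larger than that of C2-H2, 0.18.

How high does such a ring stand? The computed saddle point has a barrier of 76.4 kcal/mol above the separate reactants. What do the products give back? The two sides differ by a 1.8 kcal/mol reaction energy. For the back reaction the calculation has a reverse barrier above the separate products that comes to 74.7 kcal/mol.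

In short: a barrier of 76.4 kcal/mol above the separate reactants at B3LYP-D3/TZVP; N9-H2 further along than C7-C2 at the transition state.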